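In `COC(=O)[c:6]1[n:11][n:2][cH:5][n:3][n:8]1` the ester group sits on C6, and the ring neighbours of C6 are N8 and N11. C5 bears a hydrogen and has N2 and N3 as ring neighbours. In the ring, N11 and N2 form one link between C6 and C5, and N8 and N3 form the other. In `C[Si](C)(C)[C:9]#[CH:7]` the trimethylsilyl group sits on C9, while C7 bears a hydrogen.

The step as drawn is `COC(=O)[c:6]1[n:11][n:2][cH:5][n:3][n:8]1.C[Si](C)(C)[C:9]#[CH:7]>>COC(=O)[C@:6]12[N:11]=[N:2][C@H:5]([N:3]=[N:8]1)[C:9]([Si](C)(C)C)=[CH:7]2`. Two new bonds form, C6-C7 and C5-C9. In the drawn product, N11-N2, N8-N3 and C7-C9 are double bonds. As drawn, from left to right, this step is a Diels-Alder reaction of an azine with an alkyne.

What would one expect from these structures alone? The forecaster reasoned that the ester group would pull electron density out of the ring and make C6 the readiest site of attack, but was mistaken about the site: such an acceptor makes the far carbon, C5, the more electrophilic one. It expected the terminal carbon C7 to hold the larger share of the donor orbital, since the silicon substituent should polarize the triple bond away from itself. The forecaster concluded that C6-C7 would change before C5-C9. The forecaster reasoned that the ring and the alkyne could form no stable open zwitterion, so the path should run through one transition state in a single stage. The forecaster judged that the stiffness of the alkyne would raise the barrier and that the ester group and the bound starting complex would pull it down, but was mistaken about the complex, whose binding lowers the starting point and so raises a barrier counted from it. The forecaster judged the transition state to be central because both forming bonds should still be long.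

The level is B3LYP-D3(BJ)/def2-SVP in the gas phase, the energies are given in electronic energy and a barrier is counted from the complex of the two partners, unless something else is named. The bond orders are of Wiberg's kind, in the IAO basis and the charges are IAO charges. The bonds to watch are C6-C7 and C5-C9: 2% of the way along the stretch of the path in which the bonds change, the electronic energy at B3LYP-D3(BJ)/def2-SVP in the gas phase lies 10.6 kcal/mol above the complex of the two partners; C6-C7 measures 2.61 Å (bond order 0.06), C5-C9 measures 2.70 Å (0.06).

Where does the transition state lie? The transition state is reached at 45% of the stretch of the path in which the bonds change. The blind forecast that the transition state would be central does not hold: early or late is judged here by the bond orders: on average the two forming bonds have come 31% of their way at the transition state (early under 40%, late over 60%), which makes it early; the place on the way, in per cent of the stretch, is a second measure.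

How high is the barrier? The climb comes out as a barrier of 19.7 kcal/mol above the complex of the two partners, in electronic energy at ωB97M-V/def2-TZVP//B3LYP-D3(BJ)/def2-SVP in the gas phase. Beside it stands a barrier of 18.7 kcal/mol above the complex of the two partners, in electronic energy at B3LYP-D3(BJ)/def2-SVP in the gas phase. The blind forecast of 20.0 kcal/mol for the barrier in electronic energy above the complex of the two partners at B3LYP-D3(BJ)/def2-SVP in the gas phase turned out 1.3 kcal/mol too high, which counts as a hit.

Do C6-C7 and C5-C9 change together or one after the other? C6-C7 reaches half of its change at 57% of the stretch of the path in which the bonds change, and C5-C9 reaches half of its change at 60% of that stretch. C6-C7 and C5-C9 are about equally far along at the transition state. The blind forecast that C6-C7 would change before C5-C9 along the path stays open: the calculation does not settle it.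

How many stages does the path have? The forecast that the path would run in one stage holds: along the path the bonds change in one stage.

How do C6-C7 and C5-C9 stand at the last point told here? 97% of the way along the stretch of the path in which the bonds change, the electronic energy at B3LYP-D3(BJ)/def2-SVP in the gas phase lies 20.3 kcal/mol below the complex of the two partners; C6-C7 measures 1.56 Å (bond order 0.96), C5-C9 measures 1.59 Å (0.94).

The point at 97% of that stretch is not the path's end: its energy stands 9.5 kcal/mol above the minimum at the product end of the path. The calculation gives a reaction energy that comes to -29.8 kcal/mol between the minima at the two ends of the path, in electronic energy at B3LYP-D3(BJ)/def2-SVP in the gas phase.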